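Two molecules stand on the left, `C/[CH:1]=[N+:5](/C)[O-:9]` and `Fc1ccc([C:6](c2ccccc2)=[S:7])cc1`. In the nitrone, C1 carries a methyl group and one hydrogen and is double-bonded to N5. N5 carries a methyl group of its own and a formal positive charge, and its remaining neighbour is O9, which bears the formal negative charge and has N5 as its only neighbour. In the thiocarbonyl compound, C6 carries two aryl groups, a plain phenyl group and a phenyl group with fluorine para to the link, and is double-bonded to S7. Nothing else is attached to S7.

Drawn in full, the step is `C/[CH:1]=[N+:5](/C)[O-:9].Fc1ccc([C:6](c2ccccc2)=[S:7])cc1>>C[C@@H:1]1[N:5](C)[O:9][C@@:6](c2ccccc2)(c2ccc(F)cc2)[S:7]1`.

As drawn, from left to right, this step is a 1,3-dipolar cycloaddition of a nitrone to a thiocarbonyl group.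

The other way round in which these two partners could join is not computed here, so this calculation says nothing on which way round is preferred.

Reading across the arrow, two bonds form: C1-S7 and O9-C6. C1-N5 drops to a single bond, and S7-C6 drops to a single bond. The formal charges are gone from the drawn product, `C[C@H:1]1[S:7][C@:6](c2ccccc2)(c2ccc(F)cc2)[O:9][N:5]1C`. That product has a five-membered ring. Going round it, C1 is bonded to N5, N5 to O9, O9 to C6, C6 to S7 and S7 back to C1. C1 keeps its methyl group and hydrogen and C6 keeps both aryl groups, so each of these two carbons is a stereocentre in the drawing.

Energies and distances along the way have to come from the calculation. Unless something else is named, an energy here is an electronic energy at B3LYP-D3(BJ)/def2-SVP in the gas phase, and a barrier is counted from the complex of the two partners. Bond orders are Wiberg bond orders in the IAO basis.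

The atoms to watch are those of C1-S7 and O9-C6. 23% into the stretch of the path in which the bonds change, the electronic energy at B3LYP-D3(BJ)/def2-SVP in the gas phase stands at 4.4 kcal/mol above the complex of the two partners; C1-S7 is 2.75 Å long (bond order 0.12), O9-C6 is 2.42 Å long (0.13).

Where on this path does the transition state lie? The transition state comes at 55% of the stretch of the path in which the bonds change. Its shape is endo.

How high does it stand? The calculation gives an 8.4 kcal/mol barrier in electronic energy above the complex of the two partners at B3LYP-D3(BJ)/def2-SVP in the gas phase. Beside it stands a 10.3 kcal/mol barrier in electronic energy above the complex of the two partners at ωB97M-V/def2-TZVP//B3LYP-D3(BJ)/def2-SVP in the gas phase.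

How far have the two forming bonds come at the transition state? The two forming bonds have made 42% of their change in bond order at the transition state, on average: by that measure (under 40% early, over 60% late) it is central; where it lies on the way, in per cent of the stretch, is another measure. The path has a single stage.

The next place to look at C1-S7 and O9-C6 lies on the other side of the transition state. 74% into the stretch of the path in which the bonds change, the electronic energy at B3LYP-D3(BJ)/def2-SVP in the gas phase stands at 5.6 kcal/mol above the complex of the two partners; C1-S7 is 2.09 Å long (bond order 0.70), O9-C6 is 1.88 Å long (0.56).

The point at 74% of that stretch is not the path's end: its energy stands 14.4 kcal/mol above the minimum at the product end of the path. The whole step has a reaction energy in electronic energy between the minima at the two ends of the path at B3LYP-D3(BJ)/def2-SVP in the gas phase that comes to -8.8 kcal/mol.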